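`CC[N-:4]/[N+:9](C)=[N:6]/C.Cl[C:5]#[CH:3]`

N4 of the azimine `CC[N-:4]/[N+:9](C)=[N:6]/C` carries an ethyl group and the formal negative charge; N9, the middle nitrogen, carries a methyl group and the formal positive charge; N6, joined to N9 by a double bond, carries a methyl group. In the alkyne `Cl[C:5]#[CH:3]`, C5 carries the chlorine and C3 carries a hydrogen, with a triple bond between them. The product side is `CC[N:4]1[N:9](C)[N:6](C)[C:5](Cl)=[CH:3]1`. As drawn, from left to right, this step is a 1,3-dipolar cycloaddition of an azimine to an alkyne.

Two bonds form: N6-C5 joins the methyl-bearing end nitrogen to the chlorine-bearing carbon, and N4-C3 joins the ethyl-bearing nitrogen to the carbon with the hydrogen. No bond breaks. N6-N9 drops to a single bond, and C5-C3 goes from a triple to a double bond. The product is a neutral ring of five atoms, three nitrogens in a row and two carbons, with the formal charges on N4 and N9 gone. Each ring nitrogen has three single bonds, two within the ring and one to its alkyl group. The chlorine on C5 sits next to the methyl-bearing N6, and the hydrogen on C3 next to the ethyl-bearing N4.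

Reaction energies are differences between the separate, relaxed molecules of the two sides; the energies are electronic, in the gas phase; only the level of the energy changes: the geometries are those of B3LYP-D3(BJ)/def2-SVP. This step's reaction energy reads -52.8 kcal/mol at B3LYP/def2-SVP and -60.4 kcal/mol at B3LYP-D3(BJ)/def2-SVP, a shift of -7.6 kcal/mol. Among the 413 steps counted for this class, the shift has a median of -8.1 kcal/mol, eight of ten from -9.8 kcal/mol to -6.8 kcal/mol; this step is among those counted and lies inside that span. On a further step of the class, its reaction energy at B3LYP/def2-SVP less 8.1 kcal/mol stands for the one at B3LYP-D3(BJ)/def2-SVP, give or take 1.7 kcal/mol, that span's farthest reach from its median; the margin is on the shift between the two levels alone, not on how accurate either level is. This step by the rule: -52.8 kcal/mol less 8.1 kcal/mol comes to -60.9 kcal/mol; the calculation at B3LYP-D3(BJ)/def2-SVP has -60.4 kcal/mol; 0.5 kcal/mol apart, inside the margin.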